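`COC(=O)[CH:8]=[C:5](C)C.C[C:9](=[O:1])[O:6][OH:10]>>COC(=O)[C@@H:8]1[C:5](C)(C)[O:10]1.C[C:9]([OH:1])=[O:6]`

`CC(=O)OC[CH:8]=[C:5](C)C.C[C:9](=[O:1])[O:6][OH:10]>>CC(=O)OC[C@H:8]1[C:5](C)(C)[O:10]1.C[C:9]([OH:1])=[O:6]`

One class holds both reactions shown: taken from left to right as drawn, either one is an epoxidation of an alkene by a peracid (the Prilezhaev reaction).

Both reactions have the same peracid on the left-hand side, its chain running C9, O6, O10, H10, with O1 double-bonded to C9, and the same acetic acid on the right-hand side. The other molecule on the left is an alkene: a C8-C5 double bond, two methyl groups on C5, one hydrogen on C8. On the right stands an epoxide, a three-membered ring of C8, C5 and O10. In both reactions, three bonds are new on the right: C8-O10 and C5-O10, which close the ring, and H10-O1, which puts the hydrogen on the acid's O1. Two are gone: O10-H10 and O10-O6. C8-C5 drops to a single bond, C9-O1 drops to a single bond, and O6-C9 rises to a double bond. The one change of group is on C8. The methoxycarbonyl member has a methyl ester there, joined through its carbonyl carbon. The acetoxymethyl member has a methylene carbon there, and that carbon bears an acetate oxygen. On the left-hand side the group sits on an alkene carbon, on the right-hand side on a ring carbon: in each member, directly on an atom whose bonds change.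

Both reaction energies are defined alike: the difference between the separate, relaxed molecules of the two sides, with the left-hand side subtracted; the reaction energies compared are electronic ones, for the gas phase; lower means further towards the negative; at 1.0 kcal/mol or less apart, two reaction energies are too close to call; at neither level is a structure relaxed again: reactants and products stand as optimised at B3LYP-D3(BJ)/def2-SVP.

The methoxycarbonyl member's reaction energy at B3LYP-D3(BJ)/def2-SVP amounts to -45.9 kcal/mol, the acetoxymethyl member's to -50.1 kcal/mol; the acetoxymethyl member's reaction energy is the lower of the two, by 4.2 kcal/mol.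

Taken at B3LYP-D3(BJ)/def2-TZVP, the reaction energy is -43.2 kcal/mol in the methoxycarbonyl member's case and -46.2 kcal/mol in the acetoxymethyl member's; the difference comes to 3.0 kcal/mol, and the lower value belongs to the acetoxymethyl member.

The difference, the acetoxymethyl member's reaction energy less the methoxycarbonyl member's, is itself a reaction energy: that of a formal exchange, the acetoxymethyl member's reaction run forwards and the methoxycarbonyl member's run backwards.

The shifts from B3LYP-D3(BJ)/def2-SVP to B3LYP-D3(BJ)/def2-TZVP are +2.7 kcal/mol (the methoxycarbonyl member) and +3.9 kcal/mol (the acetoxymethyl member); the difference was -4.2 kcal/mol and becomes -3.0 kcal/mol: a change of 1.2 kcal/mol.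

The count for this class covers 756 pairs built from 492 reactions: one reaction energy shifts by 2.8 kcal/mol and a pair's difference by 0.2 kcal/mol (median sizes); in eight pairs out of ten the difference changes by 0.5 kcal/mol at most; ranking is possible at B3LYP-D3(BJ)/def2-SVP for 418 pairs: at B3LYP-D3(BJ)/def2-TZVP the ranking comes out the same in 401, opposite in none, too close to call in 17; the pairs counted for the class include this pair.

If a further pair from the class is to be judged, take the difference at B3LYP-D3(BJ)/def2-TZVP to be its value at B3LYP-D3(BJ)/def2-SVP: within 0.5 kcal/mol of that value eight times out of ten; the lower member stays the lower in 401 of 418 pairs that can be ranked; a difference changes by 0.2 kcal/mol in the median, a reaction energy on its own shifts by 2.8 kcal/mol: at least twice as much; the accuracy of either level is not what these counts test.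

In this pair the difference changes by 1.2 kcal/mol, outside the rule's 0.5 kcal/mol; and the acetoxymethyl member keeps the lower reaction energy from B3LYP-D3(BJ)/def2-SVP to B3LYP-D3(BJ)/def2-TZVP.

How often such an estimate holds was counted on some computed cases of the class; for further cases it may hold less often.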